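`C/[CH:1]=[CH:4]/[CH-:5][N+:3](c1ccc(C#N)cc1)=[CH2:2]>>C[C@H:1]1[CH2:2][N:3](c2ccc(C#N)cc2)[CH:5]=[CH:4]1`

`C/[CH:1]=[CH:4]/[CH-:5][N+:3](c1ccc([N+](=O)[O-])cc1)=[CH2:2]>>C[C@@H:1]1[CH2:2][N:3](c2ccc([N+](=O)[O-])cc2)[CH:5]=[CH:4]1`

Taken from left to right as drawn, each of the two reactions is a 1,5-electrocyclisation of a C-vinyl azomethine ylide.

Both members have the same open chain on the left-hand side: it runs from C1, which carries a methyl group, through C4, C5 and N3 to the methylene end C2. In the 4-cyanophenyl member and the 4-nitrophenyl member alike, this chain is drawn with a formal positive charge on N3, a formal negative charge on C5, and double bonds at N3-C2 and C4-C1. The right-hand side of each reaction is an uncharged five-membered ring of one nitrogen atom and four carbon atoms. The new bond is C2-C1, which joins the two ends of the chain and closes this ring. N3-C2 drops to a single bond, C4-C1 drops to a single bond, and C5-C4 rises to a double bond. No connection between two atoms is gone outright, and both formal charges are absent on the right-hand side. The one group that is changed is the aryl group on N3: a 4-cyanophenyl group in the 4-cyanophenyl member, a 4-nitrophenyl group in the 4-nitrophenyl member. On both sides of each reaction, this aryl group sits on N3, an atom whose bonds change, with a ring carbon bonded directly to it. The part that differs, the cyano group or the nitro group, stands on the ring carbon opposite that attachment, further off from N3.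

For both members the reaction energy is taken between the reactant and the product, each at its lowest located minimum, right-hand side less left-hand side; the same structures, those optimised in the gas phase, are used in both media; the level B3LYP-D3(BJ)/def2-SVP and electronic energy are common to the four reaction energies; which member has the lower, that is the more negative, reaction energy is said only for differences above 1.0 kcal/mol.

In the gas phase, -45.1 kcal/mol is computed as the reaction energy of the 4-cyanophenyl member, -46.8 kcal/mol as that of the 4-nitrophenyl member; the difference comes to 1.7 kcal/mol, and the lower value belongs to the 4-nitrophenyl member.

For the reaction energy in a conductor-like polarizable continuum model of toluene the calculation returns -45.8 kcal/mol for the 4-cyanophenyl member and -47.6 kcal/mol for the 4-nitrophenyl member; the two differ by 1.8 kcal/mol, with the 4-nitrophenyl member the lower.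

Subtracting the 4-cyanophenyl member's reaction energy from the 4-nitrophenyl member's gives the energy of a formal exchange: the 4-nitrophenyl member's reaction forwards, the 4-cyanophenyl member's backwards.

The 4-cyanophenyl member's reaction energy shifts by -0.7 kcal/mol between the gas phase and the conductor-like model of toluene; the 4-nitrophenyl member's shifts by -0.8 kcal/mol; with its sign, the difference is -1.7 kcal/mol before and -1.8 kcal/mol after the change, 0.1 kcal/mol apart.

For this class the count runs over 154 pairs, which draw on 112 reactions: one reaction energy shifts by 0.8 kcal/mol and a pair's difference by 0.4 kcal/mol (median sizes); in eight pairs out of ten the difference changes by 0.7 kcal/mol at most; a lower member can be named in the gas phase in 132 pairs: in the conductor-like model of toluene the same member is lower in 125, the other in none, and the call is too close in 7; this pair was itself counted for the class.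

In the case of one more pair from this class, take the difference in the conductor-like model of toluene to be its value in the gas phase: within 0.7 kcal/mol of that value eight times out of ten; the lower member stays the lower in 125 of 132 pairs that can be ranked; one reaction energy alone shifts by 0.8 kcal/mol in the median, at least double the 0.4 kcal/mol of a difference; the counts compare one setting with the other and give no verdict on the continuum model.

This pair's own difference changes by 0.1 kcal/mol between the two settings, within the rule's 0.7 kcal/mol; the 4-nitrophenyl member stays the lower member, in the gas phase and in the conductor-like model of toluene.

How often such an estimate holds was counted on some computed cases of the class; for further cases it may hold less often.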